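The question is which bonds change in the step `[CH:8]#[N+:1][O-:5].C[C:4](C)=[CH:6]c1ccccc1>>C[C:4]1(C)[CH:8]=[N:1][O:5][C@H:6]1c1ccccc1` and how high its barrier stands. Two bonds have to be made, C8-C4 and O5-C6, and no bond has to be broken outright. C8-N1 drops to a double bond, and C4-C6 drops to a single bond. The reactant that holds C8 is a chain of three heavy atoms: C8 carries one hydrogen and a triple bond to N1, N1 carries the formal positive charge, and O5 at the end carries the formal negative charge. The other reactant is an alkene: C4 carries two methyl groups, C6 carries one hydrogen and a phenyl ring, and a double bond joins the two carbons. The two ends of the chain, C8 and O5, each meet one end of the alkene: C8 meets C4, the carbon with the two methyl groups, and O5 meets C6, the carbon with the phenyl ring. The product is a ring of five atoms, running C4, C8, N1, O5, C6 and back to C4. In it C8 still carries its hydrogen and is double-bonded to N1, N1 is singly bonded to O5, and the formal charges of the reactant are gone. C4 keeps both methyl groups and now has four carbon neighbours. C6 carries its hydrogen, the phenyl ring and the new bond to O5, and it is the one stereocentre of the product as drawn. At the transition state the reacting atoms form a ring of five atoms. The remaining question is the height of that saddle point.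

Each number in a solvent rests on single points at the gas-phase geometries, in electronic energy at B3LYP-D3(BJ)/def2-SVP, and is set against the gas phase; the barrier is counted from the complex of the two partners; up to 0.5 kcal/mol counts as about the same. The calculation gives this step a barrier of 18.6 kcal/mol in the gas phase. Acetonitrile lowers the barrier by 1.1 kcal/mol in the conductor-like model and lowers it by 1.3 kcal/mol in SMD. Toluene lowers the barrier by 0.5 kcal/mol in the conductor-like model and lowers it by 0.2 kcal/mol in SMD: both count as about the same as in the gas phase. In the conductor-like model the barrier comes out 0.6 kcal/mol lower in acetonitrile than in toluene. The charges are IAO charges. The labelled atoms are, as drawn, C8, N1 and O5 of the three-atom chain and C4 and C6 of the alkene, and at them C8-C4 and O5-C6 form, C8-N1 drops to a double bond and C4-C6 drops to a single bond. The labelled atoms bear 0.27 e less charge, whatever its sign, at the transition state than at the reactant end of the path. Take 100 steps computed alike whose labelled atoms bear over 0.10 e less charge, signs aside, at the transition state: acetonitrile in the conductor-like model lowers the barrier in 31 of them, leaves it about the same in 36 and raises it in 33; this step is among the 31 with the lower barrier; in SMD acetonitrile lowers this step's barrier.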